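The forecaster's first thought on seeing the structures was that a hydrogen should hop between two neighbouring atoms. Before I retell the rest, here is what is drawn. The reactant is `CNC(=O)NC`, with labels `CN[C:3](=O)[NH:7][CH3:5]`. The product is `[CH2-][NH2+]C(=O)NC`, with labels `CN[C:3](=O)[NH2+:7][CH2-:5]`. H5 sits on the methyl carbon C5 in the reactant and on N7 in the product. C5-H5 breaks and N7-H5 forms. C5 and N7 are bonded to each other on both sides, so the reacting atoms C5, H5 and N7 make a ring of three atoms at the saddle point. In the product as drawn, C5 carries a formal negative charge and N7 a formal positive one. N7 is also bonded to the carbonyl carbon C3.

Now the forecaster's chain of thought, kept short. The forecaster reasoned that a product with separated charges should lie very high in energy, since no surroundings would be there to stabilise the charges. It reasoned that the negative carbon would have no conjugating group directly attached to help it. The forecaster argued that putting a hydrogen on N7 should take the nitrogen lone pair out of its conjugation with the carbonyl group, which should push the product up further. On top of that, the forecaster pictured the hydrogen bridging a short bond at an awkward angle in the three-atom arrangement, so that an extra climb would be expected beyond the energy of the product. That is how the forecaster thought its way to a barrier.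

For the geometry, the forecaster reasoned that a step costing so much energy should have a transition state that looks like the product. The breaking bond to carbon was expected to be strongly stretched. The forming bond to nitrogen was expected to be close to its final length. The forecaster inferred both distances from a triangle built on the expected distance between C5 and N7. It thought that the loss of conjugation at N7 would be largely complete at that point, which to the forecaster was a second argument for a late transition state.

The saddle point and the energies at B97-D3/def2-mSVP are those of the data set of Grambow, Pattanaik and Green: electronic energies in the gas phase, each side as the set optimised it. The set checked that the motion of the imaginary mode fits the bonds that change and reports no path followed down from the saddle point. Bond orders (Wiberg, IAO basis) and IAO charges are ours, at B3LYP-D3(BJ)/def2-SVP on the set's geometries, as is any energy named at that level.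

Geometry of the three-atom ring comes up to begin with. For reference, the optimised structures have a C5-H5 distance of 1.10 Å in the reactant and an N7-H5 distance of 1.03 Å in the product. On the nitrogen side, the saddle point shows an N7-H5 distance of 1.10 Å at the transition state. The forecast of 1.15 Å for N7-H5 was 0.05 Å too long, which counts as a hit. On the carbon side, the same structure has a C5-H5 distance of 1.51 Å. For this bond, the forecast of 1.50 Å for C5-H5 was 0.01 Å too short, which counts as a hit.

The vibrational analysis yields a single imaginary frequency of 1117i cm-1.

Next the bond orders. The computed values are N7-H5 with a bond order of 0.62 at the transition state and C5-H5 with a bond order of 0.26. The link from N7 to the carbonyl carbon appears as N7-C3 with a bond order of 1.00. Expressed as shares of the change: N7-H5 has made 70% of its change in bond order, and C5-H5 has made 73% of its change in bond order. Averaged, the two forming and breaking bonds have made 71% of their change in bond order on average. As to where the saddle point stands between the two sides, the blind forecast that the transition state would be late holds: the transition state is late.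

Charges, each atom beside its reactant value. For the carbon I note -0.27 e on C5 in the reactant and -0.52 e on C5 at the transition state. For the hydrogen there is 0.13 e on H5 in the reactant and 0.32 e on H5 at the transition state. For the nitrogen it is -0.36 e on N7 in the reactant and -0.40 e on N7 at the transition state.

Energies to finish. The calculation gives a reaction energy of 67.8 kcal/mol. For the way back there is a reverse barrier above the product that comes to 25.6 kcal/mol. The forward direction has a barrier above the reactant that comes to 93.4 kcal/mol. The blind forecast of 86.0 kcal/mol for the barrier was 7.4 kcal/mol too low.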